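Start with the bonds in `C[N:9]1[CH2:8][C@@:5](C)(c2ccc([N+](=O)[O-])cc2)[C:3]1=O>>C[N:9]=[C:3]=O.C[C:5](c1ccc([N+](=O)[O-])cc1)=[CH2:8]`: C5-C3 breaks and C8-N9 breaks. C5-C8 rises to a double bond, and N9-C3 rises to a double bond. The reactant is a four-membered ring. C5 carries a methyl group and a nitrophenyl group, C3 carries the carbonyl oxygen, and N9 carries a methyl group. The ring comes apart into two molecules, `CN=C=O` and `C=C(C)c1ccc([N+](=O)[O-])cc1`.

The step drawn here, read from left to right, is a [2+2] cycloreversion of a beta-lactam to an alkene and an isocyanate.

So how high is the saddle point between these two ends? And when you say "the barrier", which number do you mean? We need a convention for this class: unless the sentence names something else, read every energy as electronic energy at ωB97M-V/def2-TZVP on geometries from B3LYP-D3(BJ)/def2-SVP in the gas phase and every barrier as measured from the reactant at its lowest located minimum. On that footing, the calculation finds a barrier of 59.5 kcal/mol above the reactant at its lowest located minimum, in electronic energy at ωB97M-V/def2-TZVP//B3LYP-D3(BJ)/def2-SVP in the gas phase.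

Now walk through the kinds of energy, one at a time. With zero-point energy you read a barrier of 56.5 kcal/mol above the reactant at its lowest located minimum, in electronic energy with zero-point energy at ωB97M-V/def2-TZVP//B3LYP-D3(BJ)/def2-SVP in the gas phase. Enthalpy brings a barrier of 56.9 kcal/mol above the reactant at its lowest located minimum, in enthalpy at ωB97M-V/def2-TZVP//B3LYP-D3(BJ)/def2-SVP in the gas phase. What is a free energy of activation? It is the quantity that stands in the exponent of the rate constant in transition state theory. For the harmonic treatment you get a barrier of 55.8 kcal/mol above the reactant at its lowest located minimum, in free energy (harmonic, 1 atm) at ωB97M-V/def2-TZVP//B3LYP-D3(BJ)/def2-SVP in the gas phase. What about the low modes? Give them their own treatment and you have a barrier of 56.2 kcal/mol above the reactant at its lowest located minimum, in free energy (low modes after Grimme, 1 atm) at ωB97M-V/def2-TZVP//B3LYP-D3(BJ)/def2-SVP in the gas phase. And the standard state? Change it in the harmonic treatment and you find a barrier of 55.8 kcal/mol above the reactant at its lowest located minimum, in free energy (harmonic, 1 M) at ωB97M-V/def2-TZVP//B3LYP-D3(BJ)/def2-SVP in the gas phase. Change it with the low modes treated separately and you arrive at a barrier of 56.2 kcal/mol above the reactant at its lowest located minimum, in free energy (low modes after Grimme, 1 M) at ωB97M-V/def2-TZVP//B3LYP-D3(BJ)/def2-SVP in the gas phase.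

Next, keep the structures as they are and change only the method for the energy. On the geometries optimised at B3LYP-D3(BJ)/def2-SVP, the saddle point's and those of the minima on both sides, the barrier in electronic energy above the reactant at its lowest located minimum in the gas phase comes to 56.4 kcal/mol at B3LYP-D3(BJ)/def2-SVP, 61.2 kcal/mol at M06-2X/6-31G(d), 58.5 kcal/mol at PBE0-D3(BJ)/def2-TZVP and 59.5 kcal/mol at ωB97M-V/def2-TZVP. What does each method do against the one that made the geometries? Set against B3LYP-D3(BJ)/def2-SVP, M06-2X/6-31G(d)//B3LYP-D3(BJ)/def2-SVP raises the barrier, counted from the reactant at its lowest located minimum, by 4.8 kcal/mol; both barriers are in electronic energy in the gas phase. Likewise, set against B3LYP-D3(BJ)/def2-SVP, PBE0-D3(BJ)/def2-TZVP//B3LYP-D3(BJ)/def2-SVP raises the barrier, counted from the reactant at its lowest located minimum, by 2.1 kcal/mol; both barriers are in electronic energy in the gas phase.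

Where does the step lead? The path ends with a reaction energy that comes to 7.0 kcal/mol between the minima at the two ends of the path, in electronic energy at B3LYP-D3(BJ)/def2-SVP in the gas phase. The calculation also returns a reaction energy that comes to 9.7 kcal/mol between the minima at the two ends of the path, in electronic energy at ωB97M-V/def2-TZVP//B3LYP-D3(BJ)/def2-SVP in the gas phase.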